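`C[C:8]([N+](=O)[O-])=[CH2:5].Fc1cc(F)cc([C:9](=[O:6])[O:2][OH:3])c1>>C[C@:8]1([N+](=O)[O-])[CH2:5][O:3]1.Fc1cc(F)cc([C:9]([OH:6])=[O:2])c1`

`C[C:8](C(F)F)=[CH2:5].Fc1cc(F)cc([C:9](=[O:6])[O:2][OH:3])c1>>C[C@:8]1(C(F)F)[CH2:5][O:3]1.Fc1cc(F)cc([C:9]([OH:6])=[O:2])c1`

Each of the two reactions drawn here, read from left to right, is an epoxidation of an alkene by a peracid (the Prilezhaev reaction).

One change separates the two: the group on C8 is a nitro group in the nitro member and a difluoromethyl group in the difluoromethyl member. The alkene in each has C5 as a methylene end, double-bonded to C8, and C8 also carries a methyl group. The oxidant is the same peracid for both: a benzene ring with two fluorines, bearing the carbon C9. C9 has a carbonyl oxygen, O6, and a single bond to O2; O2 is bonded to O3, and O3 carries H3.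

The bond changes are the same in both members. C5-O3 forms, C8-O3 forms and H3-O6 forms. O3-O2 breaks and O3-H3 breaks. C5-C8 drops to a single bond, O2-C9 rises to a double bond and C9-O6 drops to a single bond.

The varied group sits directly on C8, a reacting atom that takes a new bond to O3. C5, the other alkene carbon, carries hydrogens alone.

Each member gives an epoxide, a three-membered ring of two carbons and one oxygen, with the methyl and the varied group on the same ring carbon. The second product is the same for both, the difluorinated benzoic acid, with O2 as its carbonyl oxygen and O6 bearing the former H3.

Two barriers that lie 1.0 kcal/mol or less apart count as too close to call; the barriers are given in electronic energy, in the gas phase; either member's barrier starts from the separated molecules; the energies at both levels rest on the geometries optimised at B3LYP-D3(BJ)/def2-SVP.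

The barriers at B3LYP-D3(BJ)/def2-SVP are 15.6 kcal/mol for the nitro member and 12.3 kcal/mol for the difluoromethyl member; between the two lies a gap of 3.3 kcal/mol, the difluoromethyl member being the lower.

The nitro member's barrier stands at 17.8 kcal/mol and the difluoromethyl member's at 14.5 kcal/mol at B3LYP-D3(BJ)/def2-TZVP; between the two lies a gap of 3.3 kcal/mol, the difluoromethyl member being the lower.

Set against B3LYP-D3(BJ)/def2-SVP, B3LYP-D3(BJ)/def2-TZVP moves the nitro member's barrier by +2.2 kcal/mol and the difluoromethyl member's by +2.2 kcal/mol; the gap, the difluoromethyl member's barrier less the nitro member's, stays at -3.3 kcal/mol: unchanged to the tenth.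

For the 551 pairs counted in this class, which 404 reactions make up, 1.8 kcal/mol is the median size of a barrier's move and 0.5 kcal/mol that of a gap's; eight of ten gaps move by 1.0 kcal/mol or less; where the gap is called at B3LYP-D3(BJ)/def2-SVP, in 390 pairs, the order holds at B3LYP-D3(BJ)/def2-TZVP in 355, turns in none and is too close to call in 35; the count takes in this pair too.

Where a further pair of the class comes in, carry the gap over from B3LYP-D3(BJ)/def2-SVP to B3LYP-D3(BJ)/def2-TZVP unchanged and allow 1.0 kcal/mol, which covers eight cases of ten; a barrier by itself moves by 1.8 kcal/mol in the median, at least twice as far as a gap (0.5 kcal/mol); what is counted is what the change of level does to a pair's gap, not the error of either level.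

This pair's own move of the gap, 0.0 kcal/mol, lies within the 1.0 kcal/mol that covers eight cases of ten; the order of the two holds, with the difluoromethyl member the lower at B3LYP-D3(BJ)/def2-SVP as at B3LYP-D3(BJ)/def2-TZVP.

How often such an estimate holds was counted on some computed cases of the class; for further cases it may hold less often.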